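Notes to self on the acetyl shift, forecast against calculation. What the forecaster could see: the two drawn structures, the list of bonds that change, the level and the medium. What it could not see: any number of the calculation.

The structures first. The reactant is `C=[C:3]([C:7](C)=O)/[CH:2]=[C:1](/N)O` and the product is `C=[C:3]=[CH:2][C@:1](N)(O)[C:7](C)=O`. In the reactant the acetyl carbon C7 sits on C3, and C3 also carries a methylene group by a double bond. C1 carries the amino and the hydroxy group. In the product C7 sits on C1, which now has four single bonds. Between the two pictures C1-C7 forms and C7-C3 breaks. C3-C2 rises to a double bond, and C1-C2 drops to a single bond. C1, C2, C3 and C7 are the four atoms of the ring at the saddle point. No hydrogen changes its place.

Now the forecast. The forecaster pictured the acetyl carbon bridging the two outer carbons of the three-carbon unit, partly bonded to both. It reasoned that such a shift of a carbon group should be difficult, since overlap would have to be kept at both sides at once. The forecaster thought that the carbonyl group could take up some electron density and ease the bridged arrangement. It thought that the amino and hydroxy groups on C1 would push density toward C7. The forecaster expected these helps to count for little, so the barrier should stay high. It reasoned that the product would give up a conjugated diene for an allene, so the product should lie well above the reactant. From this the forecaster concluded that the transition state would be late and product-like. It expected the forming bond to be fairly short there and the breaking bond to be stretched somewhat further.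

Then the calculation, geometry first. The saddle point shows 1.85 Å for C1-C7 and 1.87 Å for C7-C3 at the transition state. For the bond orders a convention is needed: charges are IAO charges and bond orders are Wiberg bond orders in the IAO basis, at B3LYP-D3(BJ)/def2-SVP on the data set's geometries. The calculation gives a C1-C7 bond order of 0.53 at the transition state and a C7-C3 bond order of 0.50. On how far each has come: C1-C7 stands at 58% of its change in bond order, and C7-C3 stands at 48% of its change in bond order. The two bonds of the carbon frame show a C3-C2 bond order of 1.34 and a C1-C2 bond order of 1.09. The same picture has a synchronicity of 0.91 at the transition state.

Next the energies, with the convention: barriers are counted from the reactant as the data set optimised it on its own; unless something else is named they are given in electronic energy, in the gas phase, at B3LYP-D3/TZVP. The saddle point and the energies, at B3LYP-D3/TZVP, come from the RGD1 data set, which assigned the saddle point to this reaction with a trained classifier and reports no path followed from it at a DFT level; ours, on the data set's geometries, are the bond orders and charges, at B3LYP-D3(BJ)/def2-SVP. The calculation gives a barrier in electronic energy at B3LYP-D3/TZVP in the gas phase (above the reactant as the data set optimised it on its own) that comes to 82.3 kcal/mol. For the two sides it gives a reaction energy in electronic energy at B3LYP-D3/TZVP in the gas phase (between the molecules of the two sides, each as the data set optimised it on its own) that comes to 20.2 kcal/mol. For the way back it gives a 62.1 kcal/mol reverse barrier in electronic energy at B3LYP-D3/TZVP in the gas phase (above the product as the data set optimised it on its own).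

Verdicts, item by item. On the forming bond: the blind forecast of 2.05 Å for C1-C7 at the transition state is 0.20 Å longer than the calculated value. On the breaking bond: the forecast of 2.15 Å for C7-C3 is 0.28 Å longer than the calculated value. On the position of the saddle point: the blind forecast that the transition state would be late does not hold: the transition state is central. On the barrier: the blind forecast of 44.0 kcal/mol for the barrier in electronic energy at B3LYP-D3/TZVP in the gas phase (above the reactant as the data set optimised it on its own) lies 38.3 kcal/mol under the calculated value.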